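`CC(=O)[N-:9][N+:3](C)=[CH2:6].C1CC1[CH:2]=[CH2:7]`

Two bonds have to be made: C6-C7 forms and N9-C2 forms. No bond of the drawn structures is broken outright. C6-N3 drops to a single bond, and C7-C2 drops to a single bond as well.

The two molecules are `CC(=O)[N-:9][N+:3](C)=[CH2:6]` and `C1CC1[CH:2]=[CH2:7]`. In one of them, C6 is a methylene end doubly bonded to the positively charged N3, which carries a methyl group and is joined to the negatively charged N9. N9 in turn bears the acetyl group. In the other molecule, C7 is the methylene end of the alkene, and C2 is the alkene carbon that carries the cyclopropyl ring.

The product is `CC(=O)[N:9]1[N:3](C)[CH2:6][CH2:7][C@@H:2]1C1CC1`. Its new ring holds five atoms, two nitrogens and three carbons, and the formal charges are gone. The cyclopropyl ring stays as it was, and so does the acetyl group. The transition state has the endo shape.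

Three things are open. Do the two new bonds change in one go or in sequence? Where on the path does the transition state lie? How high is the barrier?

Two conventions are needed to follow the path. On the energies, energies are given in electronic energy at B3LYP-D3(BJ)/def2-SVP in the gas phase, unless something else is named, and a barrier is counted from the complex of the two partners. On the bonds, the bond orders are of Wiberg's kind, in the IAO basis.

What is there to look at on the reactant side of the top? The two gaps that must close, carbon to carbon and nitrogen to carbon, each with its bond order. The calculation finds that 26% into the stretch of the path in which the bonds change, the electronic energy at B3LYP-D3(BJ)/def2-SVP in the gas phase stands at 11.6 kcal/mol above the complex of the two partners; C6-C7 is 2.27 Å long (bond order 0.26), N9-C2 is 2.58 Å long (0.13).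

Where is the top of the path? In the calculation, the transition state comes at 38% of the stretch of the path in which the bonds change. At that place the same two gaps are the things to read, and 38% into the stretch of the path in which the bonds change, the electronic energy at B3LYP-D3(BJ)/def2-SVP in the gas phase stands at 13.2 kcal/mol above the complex of the two partners; C6-C7 is 2.08 Å long (bond order 0.46), N9-C2 is 2.47 Å long (0.22).

How high is the climb, then? The saddle point stands for a barrier in electronic energy above the complex of the two partners at B3LYP-D3(BJ)/def2-SVP in the gas phase that comes to 13.2 kcal/mol. A second energy on the same geometry yields a barrier in electronic energy above the complex of the two partners at ωB97M-V/def2-TZVP//B3LYP-D3(BJ)/def2-SVP in the gas phase that comes to 16.7 kcal/mol.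

What does the ring look like on the product side of the top? The thing to watch now is the contact between N9 and C2, set beside the contact between C6 and C7. Computed there, 74% into the stretch of the path in which the bonds change, the electronic energy at B3LYP-D3(BJ)/def2-SVP in the gas phase stands at 3.2 kcal/mol below the complex of the two partners; C6-C7 is 1.60 Å long (bond order 0.93), N9-C2 is 2.04 Å long (0.59).

That leaves the question of sequence between the two new bonds. The path as a whole settles it: along the path C6-C7 changes before N9-C2.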